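The forecaster thought first of a four-centre loss of dihydrogen from two neighbouring carbon atoms. The structures show what that means. The reactant `C[C@H]1N[C@H:4]1[C@H:3]1CN1` holds two three-membered rings, each with one nitrogen atom, joined through the single bond between C4 and C3. C4 carries H4 and C3 carries H3. On the product side stand `C[C@H]1N/[C:4]1=[C:3]1/CN1` and `[H][H]`. Between the two drawings C4-H4 breaks, C3-H3 breaks and H4-H3 forms, while C4-C3 rises to a double bond. The four reacting atoms C4, H4, H3 and C3 make up a ring of four atoms at the saddle point. Both small rings appear unchanged on the two sides of the equation, and so does the methyl group on the carbon atom next to C4.

The forecaster reasoned that such an elimination should be costly by its nature. It reasoned that both bonds from carbon to hydrogen would have to stretch a good deal before a weak, partly made bond between the two hydrogen atoms could give anything back. The overlap of orbitals in a square arrangement was expected to be poor. The forecaster argued that the product would suffer from a double bond placed outside each three-membered ring, since the narrow ring angle should resist the geometry that an alkene carbon wants. It reasoned that this penalty would be felt at the transition state too, because C3 and C4 should flatten as the hydrogen atoms leave. The methyl group and the ring nitrogen atoms were expected to bring almost no relief. The forecaster concluded that the barrier would be very high. The forecaster inferred that a reaction costing this much energy would have a late transition state, close in shape to the product. Both breaking bonds were expected to be stretched beyond the middle of their rupture. The forecaster judged that the bond at C4 would be slightly the longer of the two, and it reasoned so from the neighbouring ring nitrogen and the methyl-bearing carbon.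

The data set of Grambow, Pattanaik and Green reports no path followed down from this saddle point; it checked that the motion of the imaginary mode fits the bonds that change. The saddle point and the energies at B97-D3/def2-mSVP are the set's: enthalpies in the gas phase, each side as the set optimised it, the molecules of a side together as one complex. Ours, at B3LYP-D3(BJ)/def2-SVP on the set's geometries, are the bond orders (Wiberg, IAO basis), the IAO charges and any energy named at that level.

The geometry comes before the energies. In the reactant the calculation gives C4-H4 measuring 1.09 Å in the reactant and C3-H3 measuring 1.09 Å. The four-membered ring of the saddle point shows H4-H3 at 1.00 Å and C4-H4 at 1.46 Å and C3-H3 at 1.70 Å at the transition state. On the two breaking bonds set side by side: C4-H4 at the transition state, 1.46 Å, is shorter than C3-H3, 1.70 Å. The forecast that the bond at C4 would be the longer of the two does not hold. The bond orders give the same two bonds in another currency: the bond order of C3-H3 at the transition state, 0.38, is smaller than that of C4-H4, 0.45. The new bond appears as H4-H3 with a bond order of 0.44 at the transition state, and the carbon-carbon link as C4-C3 with a bond order of 1.34. On how far each bond has changed: C4-H4 has made 52% of its change in bond order, and C3-H3 has made 59% of its change in bond order. For the new bond, H4-H3 has made 44% of its change in bond order. Over all of them, the three forming and breaking bonds have made 52% of their change in bond order on average. The calculation also gives a synchronicity of 0.93 at the transition state and a single imaginary frequency of 1567i cm-1. The charges on the two hydrogen atoms can be read in the same picture: the calculation finds a charge of 0.05 e on H4 at the transition state and a charge of -0.03 e on H3.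

Now the energies. The calculation gives a barrier of 95.4 kcal/mol above the reactant. For the step as a whole it gives a reaction energy of 38.7 kcal/mol. The way back has a reverse barrier of 56.8 kcal/mol above the products' complex.

The verdicts can be taken item by item. On the height of the saddle point: the blind forecast of 108.0 kcal/mol for the barrier was 12.6 kcal/mol too high. On the character of the transition state: the blind forecast that the transition state would be late does not hold: the transition state is central. On the bond at C4: the blind forecast of 1.58 Å for C4-H4 at the transition state was 0.12 Å too long, which counts as a hit. On the bond at C3: the forecast of 1.55 Å for C3-H3 was 0.15 Å too short, which counts as a hit.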